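`CC(C)(C)c1cc([C:2](CCCC2CC2)=[O:1])cc2c1OCC2.[RuH:5]<-1<-2<-3<-4<-56(<-[NH2:6]CC[N]6S(C)(=O)=O)<-[c]6([cH]5[cH]1[c]4([cH]3[cH]62)C)C(C)C`

Take the organic partner first: an aryl ketone whose carbonyl carbon C2 sits on a dihydrobenzofuran ring carrying a tert-butyl group, with a chain ending in a cyclopropyl ring on its other side. Here it stands with its partner, a ruthenium hydride complex: `CC(C)(C)c1cc([C:2](CCCC2CC2)=[O:1])cc2c1OCC2.[RuH:5]<-1<-2<-3<-4<-56(<-[NH2:6]CC[N]6S(C)(=O)=O)<-[c]6([cH]5[cH]1[c]4([cH]3[cH]62)C)C(C)C>>CC(C)(C)c1cc([C@H:2](CCCC2CC2)[OH:1])cc2c1OCC2.[Ru:5]<-1<-2<-3<-4<-56(<-[cH]7[c]1([cH]5[cH]2[c]3([cH]47)C)C(C)C)[NH:6]CC[N]6S(=O)(=O)C`. The change drawn is a transfer of two hydrogens, one from ruthenium and one from nitrogen, to a carbonyl group. What sits on the metal? The ligands on Ru5 at the start include cymene and a mesylated ethylenediamine. OrbMol v2 (a neural network potential) produced both geometries and energies. How do you read the ligands in the drawing? An arrow shows a ligand atom that lends electrons to the metal, and neighbouring carbons with arrows are held side-on as one unit. Ru5 also holds H5, and N6 holds H6. As the drawing has it, C2-H5 and O1-H6 form while Ru5-H5 and N6-H6 break. At the start and at the end the two drawn molecules make up a single complex.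

The forecaster saw the drawing, the kind of step, the method and a note on the starting form, but no number. The forecaster reasoned that the electron-rich cymene ring made H5 more hydridic, while the sulfonyl group on the far nitrogen pulled density from the metal and helped the amido product by letting N6 donate into the unsaturated metal. It expected the fairly acidic proton on N6 to reach O1 in the starting complex and preorganise a cyclic, concerted, outer-sphere transfer. It judged the ketone a weaker acceptor than a plain aryl ketone, as the ring oxygen and tert-butyl group pushed electrons through the arene into the carbonyl and the chain added a little donation and bulk. It reasoned that losing this conjugation at C2, along with any attractive contact between the two rings, would add a modest cost. It judged the step mildly uphill, with the new bonds paying for the lost ones but the metal left electron-poor, and a hydrogen bond from the alcohol to the amido centre or sulfonyl group recovering part of the cost. It expected hydride to lead proton at a somewhat late saddle, with Ru5-H5 stretched only modestly.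

OrbMol v2 imitates ωB97M-V/def2-TZVPD, and a small network trained at that level on similar steps corrected the electronic energies. Zero-point energy is not part of the electronic energies, and a hydrogen moves in this step. Barriers are counted from the starting minimum, as gas-phase electronic energy. How far up does the step go? You face a climb of 21.0 kcal/mol to the saddle point. The barrier counts from a single conformer and arrangement of the partners, and a lower one may exist. The forecast of 10.0 kcal/mol for the barrier lay 11.0 kcal/mol too low. The step ends 11.3 kcal/mol above its start. That leaves an activation barrier of 9.7 kcal/mol for the way back. On the end minus the start the forecaster said 4.0 kcal/mol, which is 7.3 kcal/mol too low.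

What does the top look like? The hydride still bridges metal and carbon at the transition state, nearer to carbon, while the proton is on the move. C2-H5 is 1.23 Å at the top, and at the top Ru5-H5 measures 1.95 Å. The forecast of 1.55 Å for C2-H5 at the saddle turned out 0.32 Å too long. The guess for Ru5-H5 at the saddle, 1.76 Å, turned out 0.19 Å too short. At the top O1-H6 reads 1.31 Å, and N6-H6 stands at 1.18 Å at the top. O1-C2 is 1.33 Å at the top. The angle Ru5-H5-C2 measures 149° at the top, and at the top the angle N6-H6-O1 comes to 169°. The aromatic ring on C2 points away from the ring ligand of Ru5, and the opposite arrangement was not computed. Bond lengths at the start and the end are left out, as too few were checked. A stop on the way, at an ion pair in which only the hydride has moved, is not ruled out by this method, and it would mean a second saddle point.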